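`C[C:3]#[C:9]C.Fc1c(F)c(F)c([S:1][OH:2])c(F)c1F>>C/[CH:3]=[C:9](\C)[S@:1](c1c(F)c(F)c(F)c(F)c1F)=[O:2]`

`C[C:3]#[C:9]C.Brc1ccc([S:1][OH:2])cc1>>C/[CH:3]=[C:9](\C)[S@:1](c1ccc(Br)cc1)=[O:2]`

The two reactions drawn here belong to one class: read from left to right, each is a syn addition of a sulfenic acid to an alkyne over five centres, giving the vinyl sulfoxide.

The single change between the two structures is the aryl group on S1. The pentafluorophenyl member carries a benzene ring bonded to S1 through one ring carbon, with a fluorine atom on each of the other five ring carbons. The 4-bromophenyl member carries a benzene ring bonded to S1 in the same way, with one bromine atom on the ring carbon opposite and hydrogen atoms on the remaining four. The varied group thus stands directly on S1, an atom that gains a bond in the reaction, and the halogen atoms sit on the ring, further off from the reacting atoms. Each sulfenic acid has S1 bonded to the ring and to O2, and O2 bears H2. The partner is the same in both members: an alkyne whose C3 and C9 each bear one methyl group. In both members C3-H2 forms, C9-S1 forms and O2-H2 breaks: H2 passes from O2 to C3 and S1 attaches to C9. C3-C9, a triple bond in the alkyne, stands as a double bond in the product, and S1-O2 goes from a single to a double bond as drawn. Each product is a vinyl sulfoxide: C3 bears the former H2 and a methyl group, C9 bears a methyl group and S1, and S1 bears O2 and the aryl group.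

A barrier means, for both members, the height above the separated molecules; the barriers are given in electronic energy, in the gas phase; a gap is called only where it is larger than 1.0 kcal/mol; each structure is the one optimised at B3LYP-D3(BJ)/def2-SVP, whatever the level of its energy.

The pentafluorophenyl member's barrier stands at 20.6 kcal/mol and the 4-bromophenyl member's at 17.6 kcal/mol at B3LYP/def2-SVP; the gap is 3.0 kcal/mol, and the lower barrier is the 4-bromophenyl member's.

At B3LYP-D3(BJ)/def2-SVP the calculation gives 12.9 kcal/mol for the pentafluorophenyl member and 9.9 kcal/mol for the 4-bromophenyl member: the two lie 3.0 kcal/mol apart, and the 4-bromophenyl member has the lower barrier.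

The barriers move by -7.7 kcal/mol for the pentafluorophenyl member and by -7.7 kcal/mol for the 4-bromophenyl member between B3LYP/def2-SVP and B3LYP-D3(BJ)/def2-SVP: taken as the 4-bromophenyl member's barrier less the pentafluorophenyl member's, the gap is -3.0 kcal/mol before the change and after, the same to the tenth.

Across 212 counted pairs of 169 reactions in this class, the sizes of the moves have these medians: 6.9 kcal/mol for a barrier, 0.5 kcal/mol for a gap; for eight of ten gaps the move is 1.2 kcal/mol or less; 98 of the pairs have a gap that is called at B3LYP/def2-SVP: at B3LYP-D3(BJ)/def2-SVP the order is kept in 79 of these, turned round in none and too close to call in 19; this pair is among those counted.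

Should a further pair of this class come up, the estimate of the gap at B3LYP-D3(BJ)/def2-SVP is the gap at B3LYP/def2-SVP, to within 1.2 kcal/mol in eight cases of ten; a single barrier is another matter: its median move, 6.9 kcal/mol, is at least twice the gap's, 0.5 kcal/mol; what is counted is what the change of level does to a pair's gap, not the error of either level.

The gap of this pair moves by 0.0 kcal/mol, which lies within the 1.2 kcal/mol that covers eight cases of ten; the 4-bromophenyl member has the lower barrier at B3LYP/def2-SVP and at B3LYP-D3(BJ)/def2-SVP alike: the order holds.

How often such an estimate holds was counted on some computed cases of the class; for further cases it may hold less often.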